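`CC(=O)[C:8]1=[CH:4][C@H:5](C)[C:2](=[O:7])[CH2:1]1`

Start with the groups: the ketone carbon C2 stands between C5, which carries a methyl group and a hydrogen, and the methylene carbon C1, and an acetyl group sits on C8, the ring neighbour of C1. Here is the step as drawn: `CC(=O)[C:8]1=[CH:4][C@H:5](C)[C:2](=[O:7])[CH2:1]1>>CC(=O)[C:8](/[CH:4]=[CH:5]/C)=[CH2:1].[C-:2]#[O+:7]`. As drawn, from left to right, this step is a cheletropic loss of carbon monoxide from a cyclic ketone to a diene.

What is each molecule? On the left you have one five-membered cyclic ketone with one ring double bond. On the right you have two molecules: carbon monoxide, and an open-chain diene that bears an acetyl group.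

Which bonds are gone? C5-C2 breaks and C1-C2 breaks. Which bonds are new? No two atoms that stand apart on the left are joined on the right; the change lies in the drawn bond orders. C4-C8 drops to a single bond. C5-C4 rises to a double bond, drawn trans, and C8-C1 rises to a double bond. C2-O7 rises to a triple bond, with a formal negative charge on C2 and a formal positive charge on O7.

And the reacting atoms themselves? C5 is a stereocentre on the left and an alkene carbon on the right. C1 is the methylene end of the diene, and C8, with its acetyl group, is an inner diene carbon.

All energies are electronic energies in the gas phase; the geometries come from B3LYP-D3(BJ)/def2-SVP and stay the same at both levels; a reaction energy is the difference between the separate, relaxed molecules of the two sides. At B3LYP-D3(BJ)/def2-SVP this step's reaction energy is 30.8 kcal/mol; at ωB97M-V/def2-TZVP it is 26.8 kcal/mol; that is a shift of -4.0 kcal/mol. For this class (454 counted steps), the same change of level shifts the reaction energy by -4.6 kcal/mol in the median, by -6.5 kcal/mol to -3.4 kcal/mol in eight of ten; this step is among those counted and lies inside that span. On a further step of the class, its reaction energy at B3LYP-D3(BJ)/def2-SVP less 4.6 kcal/mol stands for the one at ωB97M-V/def2-TZVP, allowing 1.9 kcal/mol (how far that span reaches from its median); it is the shift's spread that the margin measures: how near either level comes to the true value is another matter. Applied to this step, the rule turns 30.8 kcal/mol into 26.2 kcal/mol (less 4.6 kcal/mol); at ωB97M-V/def2-TZVP the calculation gives 26.8 kcal/mol; the two values lie 0.6 kcal/mol apart, inside the margin.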